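A: How high is the barrier of this step, and where on its path does the top lie?

B: Let us start at the reactant end of the path, where every bond still stands as drawn on the left, and write out the whole step: `CCOC(=O)[C:4](=[CH2:6])[CH2:5][O:7][S@:1](C)=O>>CCOC(=O)[C:4]([CH2:6][S@@:1](C)(=O)=[O:7])=[CH2:5]`. On the left, C4 carries the ester group, is double-bonded to C6 and singly bonded to C5. C5 holds O7, and O7 is joined to S1, which also bears a methyl group and a second oxygen. On the right, C6 carries S1, C4 is double-bonded to C5, and the ester group stays on C4. S1 there bears its methyl group and two oxygens, one of them O7.

The step drawn here, read from left to right, is a [2,3] rearrangement of an allyl sulfinate to an allyl sulfone.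

Read across the arrow, C6-S1 forms and C5-O7 breaks. As drawn, C6-C4 drops to a single bond, C4-C5 rises to a double bond, and O7-S1 rises to a double bond. At the transition state the reacting atoms S1, O7, C5, C4 and C6 form a ring of five atoms. What stays open is how the energy runs between the two structures and where the atoms stand along the way.

To read the path, fix the terms: unless something else is named, an energy here is an electronic energy at B3LYP-D3(BJ)/def2-SVP in the gas phase, and a barrier is counted from the minimum at the reactant end of the path. Also, by bond order is meant the Wiberg bond order in the IAO basis, by charge the IAO charge.

Take the gap between C6 and S1, and the bond C5-O7. 3% into the stretch of the path in which the bonds change, the electronic energy at B3LYP-D3(BJ)/def2-SVP in the gas phase stands at 16.6 kcal/mol above the minimum at the reactant end of the path; C6-S1 is 2.64 Å long (bond order 0.06), C5-O7 is 1.48 Å long (0.90).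

Where does the transition state lie? The transition state comes at 41% of the stretch of the path in which the bonds change.

How high does it stand? Its height comes out as a 32.6 kcal/mol barrier in electronic energy above the minimum at the reactant end of the path at B3LYP-D3(BJ)/def2-SVP in the gas phase. Beside it stands a 32.0 kcal/mol barrier in electronic energy above the minimum at the reactant end of the path at ωB97M-V/def2-TZVP//B3LYP-D3(BJ)/def2-SVP in the gas phase.

What lengths and bond orders do C6-S1 and C5-O7 have at this point? 41% into the stretch of the path in which the bonds change, the electronic energy at B3LYP-D3(BJ)/def2-SVP in the gas phase stands at 32.6 kcal/mol above the minimum at the reactant end of the path; C6-S1 is 2.41 Å long (bond order 0.30), C5-O7 is 1.95 Å long (0.44).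

How far have C6-S1 and C5-O7 come there? The two forming and breaking bonds have made 47% of their change in bond order at the transition state, on average: by that measure (under 40% early, over 60% late) it is central; where it lies on the way, in per cent of the stretch, is another measure. Along the path the bonds change in one stage.

Then look at C6-S1 and C5-O7 once more. 98% into the stretch of the path in which the bonds change, the electronic energy at B3LYP-D3(BJ)/def2-SVP in the gas phase stands at 12.4 kcal/mol above the minimum at the reactant end of the path; C6-S1 is 1.95 Å long (bond order 0.67), C5-O7 is 2.55 Å long (0.04). At 98% of that stretch the path is not yet at its end: the energy there lies 10.8 kcal/mol above the minimum at the product end of the path. The step has a reaction energy in electronic energy between the minima at the two ends of the path at B3LYP-D3(BJ)/def2-SVP in the gas phase that comes to 1.6 kcal/mol. Oxidised sulfur needs a larger basis than def2-SVP. B3LYP-D3(BJ)/def2-SVP puts this step's reaction energy too high: on the same geometries ωB97M-V/def2-TZVP gives -12.5 kcal/mol. In electronic energy the step is therefore downhill, not uphill.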